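`FC(F)(F)c1ccc(/[CH:6]=[O+:3]/[BH3-:4])cc1`

A: Two bonds carry this step: H4-C6 forms and B4-H4 breaks. The step as drawn is `FC(F)(F)c1ccc(/[CH:6]=[O+:3]/[BH3-:4])cc1>>FC(F)(F)c1ccc([CH2:6][O:3][BH2:4])cc1`.

B: Go through the left side atom by atom.

A: O3 carries a formal plus charge and is double-bonded to C6. B4 carries a formal minus charge and is bonded to O3 and to three hydrogens, one of them H4. C6 holds one hydrogen of its own and is attached to the aromatic ring.

B: And the ring itself?

A: It is a benzene ring with the trifluoromethyl group in the para position, and that group is drawn alike on both sides.

B: Now the right side.

A: The formal charges are gone. C6 holds two hydrogens, the former H4 and the one it had already. B4 holds two hydrogens and stays bonded to O3. C6-O3 drops to a single bond, and B4-O3 is drawn as a single bond on both sides.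

B: So O3 stands between the atom that gives up H4 and the atom that takes it.

A: Yes, the chain runs B4, O3, C6, so H4 goes from one end of a chain of three atoms to the other.

B: Give the step its name.

A: The step drawn here, read from left to right, is a hydride shift from boron to carbon in the Lewis adduct of a borane and a carbonyl compound.

B: Then fix the terms for the numbers.

A: The level is B3LYP-D3(BJ)/def2-SVP in the gas phase and the energies are given in electronic energy, unless something else is named; a barrier is counted from the minimum at the reactant end of the path. Bond orders are Wiberg bond orders in the IAO basis.

B: Where does the transition state lie?

A: The transition state comes at 16% of the stretch of the path in which the bonds change.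

B: How high is the barrier?

A: The climb comes out as a barrier of 15.6 kcal/mol in electronic energy above the minimum at the reactant end of the path at B3LYP-D3(BJ)/def2-SVP in the gas phase, and a second calculation on the same geometries gives a barrier of 13.5 kcal/mol in electronic energy above the minimum at the reactant end of the path at ωB97M-V/def2-TZVP//B3LYP-D3(BJ)/def2-SVP in the gas phase.

B: How far have the forming and breaking bonds come at that saddle point?

A: The two forming and breaking bonds have made 12% of their change in bond order at the transition state, on average: by that measure (under 40% early, over 60% late) it is early; where it lies on the way, in per cent of the stretch, is another measure.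

B: Stay with H4 and look at its distances to C6 and to B4.

A: At 26% of the stretch of the path in which the bonds change the electronic energy at B3LYP-D3(BJ)/def2-SVP in the gas phase is 15.2 kcal/mol above the minimum at the reactant end of the path, with H4-C6 at 1.87 Å (bond order 0.15), B4-H4 at 1.27 Å (0.75).

B: Now the same two bonds, H4-C6 and B4-H4, further down the path.

A: At 74% of that stretch the energy is -6.5 kcal/mol, with H4-C6 at 1.14 Å (bond order 0.77), B4-H4 at 1.73 Å (0.12). At 74% of that stretch the path is not yet at its end: the energy there lies 26.7 kcal/mol above the minimum at the product end of the path. The calculation finds a reaction energy in electronic energy between the minima at the two ends of the path at B3LYP-D3(BJ)/def2-SVP in the gas phase that comes to -33.2 kcal/mol.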